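For the step `O[C@H]1C[C@@H](/[CH:7]=[CH:1]/C(=O)NC2CC2)C[C@H]1O.[CH:3]1C[CH:8]=[CH:2][CH:6]=1.c1(Nc2c(c(c2=O)=O)Nc2ccccc2)ccccc1>>[CH:6]1=[CH:2][C@@H:8]2[C@H:7]([C@H]3C[C@H]([C@@H](O)C3)O)[C@H:1]([C@H:3]1C2)C(=O)NC1CC1.N(c1ccccc1)c1c(Nc2ccccc2)c(=O)c1=O`, which bonds change, how far have they changed at the transition state, what is the barrier, and where does the step end?

C7-C8 and C1-C3 form. C1-C7 falls to a single bond, C8-C2 and C6-C3 each drop to a single bond, and C2-C6 becomes a double bond. No bond breaks outright: the atoms joined in the reactants stay joined in the product.

In the substrate, C1 and C7 are the alkene carbons. C1 bears the carbonyl group of the amide, whose nitrogen carries a cyclopropyl group. C7 bears a ring with two hydroxyl groups. In the cyclopentadiene, C8, C2, C6 and C3 make up the diene, and a methylene group links its ends, C8 and C3. In the product, that methylene group bridges C8 and C3, and the double bond lies between C2 and C6. The diphenylsquaramide is drawn identically on both sides, with its two carbonyl groups and two phenylamino groups. Read left to right, the step is a Diels-Alder reaction of an unsaturated carbonyl compound with a squaramide beside it. The geometries and energies were obtained with OrbMol v2 (a neural network potential). The potential was trained to match ωB97M-V with def2-TZVPD. Geometries and energies both carry a correction from a small network trained on related steps at the potential's target DFT level.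

The two alkene carbons carry different groups. Are C7-C8 and C1-C3 equally long at the transition state, or is one of them shorter? The saddle point shows C7-C8 at 2.09 Å and C1-C3 at 2.35 Å. Beside these stand C7-C8 measuring 1.56 Å at the path's product end and C1-C3 measuring 1.57 Å at the end of the path.

The Wiberg bond orders stem from GFN2-xTB. Which of the new bonds carries the greater bond order at the transition state? The transition state has a C7-C8 bond order of 0.39 in the transition structure and a C1-C3 bond order of 0.25. And what do the bonds of the two reacting systems carry in that structure? The alkene bond shows a C1-C7 bond order of 1.44. Around the cyclopentadiene ring the same structure has a C8-C2 bond order of 1.42, a C6-C3 bond order of 1.51 and a C2-C6 bond order of 1.39.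

How large is the barrier? Barriers are counted from the path's first minimum, in gas-phase electronic energy; at the reactant end the molecules form one complex. The calculation shows a 22.0 kcal/mol barrier. And where does the step come out? For the whole step the answer is a -22.4 kcal/mol reaction energy, between the minima at either end, where the products lie together as one complex. A single conformer and arrangement of the partners was followed, and a lower one is not ruled out. A hydrogen bond that is not drawn joins a hydroxyl hydrogen to a carbonyl oxygen of the diphenylsquaramide at all three points. The drawing leaves out a hydrogen bond from a hydrogen on nitrogen of the diphenylsquaramide to a carbonyl oxygen (two bonds from C1), present at all three points. The drawing leaves out a hydrogen bond from another hydrogen on nitrogen of the diphenylsquaramide to a carbonyl oxygen (two bonds from C1), present at all three points. The carbonyl group on the alkene lies away from the diene (exo), and the other approach is not told here.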